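What happens to the molecule in `C/[C:5](O)=[C:9](\O)C[C:3](=O)[OH:8]>>C[C:5](O)([OH:8])[C:9]1(O)C[C:3]1=O`, and what is its barrier?

The ring of atoms in which the bonds change holds four atoms at the saddle point: C3, C9, C5 and O8. The steps classed with this one are steps that start from one molecule, taken from a public data set and computed anew; they share one pattern of bonds with it: a carbon-carbon bond forms, a carbon-oxygen bond forms, a carbon-oxygen bond breaks and a carbon-carbon double bond becomes a single bond. The sorting looks at the changing bonds and at which of them share an atom, at nothing beyond in the molecule; the members hold up to 10 non-hydrogen atoms.

Let us read the reactant along its chain. It is an open chain of five carbons, with an enediol at one end and a carboxylic acid at the other. C5 and C9 share the double bond. C5 bears a methyl group and a hydroxyl group; C9 bears a hydroxyl group and a methylene group. That methylene group links C9 to C3, the acid carbon, which bears a carbonyl oxygen and the hydroxyl oxygen O8.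

Now the changes. C3-O8 breaks and C5-O8 forms, and the hydroxyl group of O8 now stands on C5. C3-C9 forms, and C9-C5 drops to a single bond. The product is a cyclopropanone: its new three-membered ring holds C3, C9 and the methylene carbon. C3 is the ketone carbon of that ring, C9 bears a hydroxyl group and C5, and C5 bears a methyl group and two hydroxyl groups.

In this class one molecule passes through the saddle point; level, geometries and harmonic frequencies: B3LYP-D3(BJ)/def2-SVP, gas phase; both barriers count from the minimum at the reactant end of the path. A barrier with zero-point energy is the electronic barrier plus the change in the energy that vibrations retain at absolute zero. A correction of -1.9 kcal/mol leads from this step's barrier of 80.4 kcal/mol in electronic energy to 78.5 kcal/mol with zero-point energy. Over 120 counted steps of the class: a median correction of -2.5 kcal/mol, -3.4 kcal/mol to -1.7 kcal/mol for four in five; this step's correction lies inside that range. On a further step of the class take 2.5 kcal/mol off the electronic barrier and keep a margin of 0.9 kcal/mol: that held in at least four of five counted steps. Applied here the rule yields 77.9 kcal/mol, the calculation 78.5 kcal/mol; that leaves 0.6 kcal/mol, which is inside the margin.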